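The forecaster pictured one cyclic motion on seeing the two structures. Partner A is `[NH2:6][C:3](=O)[OH:2]`, which bears H6, O2, C3 and N6, and partner B is `[CH2:9]=[C:8]=C(C)C`, which bears C8 and C9. Partner A would hand O2 to C8, while H6 would pass from N6 to C9.

What do the drawn structures fix? C3 carries O2, N6 and a second oxygen as a carbonyl group. C8 is the central carbon of partner B, doubly bonded to C9 and to the carbon that bears the two methyl groups. Two bonds form, C9-H6 and C8-O2, and two break, N6-H6 and C3-O2. C3-N6 rises to a double bond and C9-C8 drops to a single bond. The six atoms H6, N6, C3, O2, C8 and C9 make up the ring of the transition state.

What would such a step cost? The forecaster reasoned that partner A would be ready to fragment, since the loss of O2 from C3 would leave a carbon-nitrogen double bond. It argued that breaking a strong carbon-oxygen bond and a nitrogen-hydrogen bond in one motion would still be the main expense of the step.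

What would the transition state look like? C3-O2 should be clearly stretched there, and N6-H6 should be lengthened too. The forecaster reasoned that bond breaking and bond forming would stay in balance. It concluded that the transition state would lie central along the path.

How high is the climb through this ring? Energies need a convention first, and here unless something else is named, an energy here is an electronic energy at ωB97M-V/def2-TZVP on geometries from B3LYP-D3(BJ)/def2-SVP in the gas phase, and a barrier is counted from the complex of the two partners. For this step, the barrier in electronic energy above the complex of the two partners in the gas phase, always with the saddle point and the minima on both sides as optimised at B3LYP-D3(BJ)/def2-SVP, comes to 53.3 kcal/mol at B3LYP-D3(BJ)/def2-SVP, 59.4 kcal/mol at M06-2X/def2-TZVP and 58.4 kcal/mol at ωB97M-V/def2-TZVP. The blind forecast of 38.0 kcal/mol for the barrier in electronic energy above the complex of the two partners at ωB97M-V/def2-TZVP//B3LYP-D3(BJ)/def2-SVP in the gas phase came out 20.4 kcal/mol too low.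

What does the step give back? The reaction comes with a reaction energy of -8.8 kcal/mol in electronic energy between the minima at the two ends of the path at ωB97M-V/def2-TZVP//B3LYP-D3(BJ)/def2-SVP in the gas phase.

Now the bonds that break, taken one at a time. In partner A the calculation has N6-H6 at 1.01 Å at the reactant end of the path and N6-H6 at 1.40 Å at the transition state. The forecast of 1.30 Å for N6-H6 came out 0.10 Å too short, which counts as a hit.

The carbon-oxygen bond comes next. The optimised structures have C3-O2 at 1.36 Å at the reactant end of the path and C3-O2 at 1.48 Å at the transition state. The forecast of 1.90 Å for C3-O2 came out 0.42 Å too long.

The forming bonds lie on the other side of the ring. The saddle point has C9-H6 at 1.30 Å and C8-O2 at 1.89 Å. The finished bonds have C9-H6 at 1.10 Å at the product end of the path and C8-O2 at 1.39 Å.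

Which way has charge moved at the saddle point? Bond orders are Wiberg bond orders in the IAO basis and charges are IAO charges, at B3LYP-D3(BJ)/def2-SVP. Between the partners, partner A has taken up 0.09 e of charge at the transition state, and partner B has given up 0.09 e of charge at the transition state. The central carbon of partner B goes from a charge of 0.00 e on C8 at the reactant end of the path to a charge of 0.18 e on C8 at the transition state. Its neighbour goes from a charge of -0.35 e on C9 at the reactant end of the path to a charge of -0.48 e on C9 at the transition state. The travelling oxygen goes from a charge of -0.50 e on O2 at the reactant end of the path to a charge of -0.42 e on O2 at the transition state.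

How far has each bond come? The two breaking bonds are the place to begin. N6-H6 has made 58% of its change in bond order, and C3-O2 has made 24% of its change in bond order. On the sequence within partner A, along the path C3-O2 lags behind N6-H6. For the pair on the far side of the ring, C9-H6 has made 54% of its change in bond order at the transition state, and C8-O2 has made 40% of its change in bond order. The two bonds that change order show a C3-N6 bond order of 1.44 and a C9-C8 bond order of 1.31. On average the four forming and breaking bonds stand at 44% of their change in bond order. The blind forecast that the transition state would be central holds: the transition state is central.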